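`C[C@H]1OCC2(CCN(C)CC2)[C:6]1=[O:4].[RuH2:1]<-1<-2(<-[NH:5](CC[P]2(C)C)CC[P]1(C)C)<-[C-]#[O+]`

Begin with the ketone: C6 and O4 form its carbonyl, in a five-membered ring that holds one ring oxygen, and a spiro carbon ties that ring to a piperidine with a methyl group on its nitrogen. The drawing gives this ketone no bond to ruthenium; it lies beside a ruthenium complex, as the step shows: `C[C@H]1OCC2(CCN(C)CC2)[C:6]1=[O:4].[RuH2:1]<-1<-2(<-[NH:5](CC[P]2(C)C)CC[P]1(C)C)<-[C-]#[O+]>>C[C@H]1OCC2(CCN(C)CC2)[C@H:6]1[O-:4].[RuH+:1]<-1<-2(<-[P](CC[NH:5]1CC[P]2(C)C)(C)C)<-[C-]#[O+]`

The two drawn molecules make up a single complex at the start. What sits on the metal? In the starting complex Ru1 bears carbon monoxide and an amine pincer with two dimethylphosphino arms. H1 and a second hydride are bonded to Ru1 as well. The step is a hydride transfer from ruthenium to a carbonyl carbon, which gives an ion pair. What moves? By the drawing, C6-H1 forms while Ru1-H1 breaks. A neural network potential named OrbMol v2 supplied the energies and structures. Keep your eye on the amine as well: H5 is bonded to N5, and O4 is bonded to C6.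

The forecaster was given the structures, the type of step, the method and a remark on the start, but no number. The forecaster judged that the two hydrides sat opposite each other on the metal, each weakening the other's bond and leaving H1 strongly donating. It reasoned that the carbon monoxide opposite N5 withdrew some density from a metal centre that still stayed electron-rich. It expected N5-H5 to hydrogen-bond to O4 and polarise the carbonyl, docking the ketone with C6 near H1 and O4 near H5, without any direct bond to the metal. It weighed the activation of the carbonyl by the ring oxygen and the five-membered ring against crowding from the spiro carbon and the methyl-bearing carbon, and it settled on a modest barrier. It judged the saddle point early to central, with the hydride so activated. It reasoned that the alkoxide, tightly held by N5-H5 and drawn electrostatically to the vacant site on the metal, offset the cost of separating charge, and it placed the ion pair only slightly uphill, with a small barrier back.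

What does the calculation find? At the transition state C6-H1 comes to 1.67 Å, and at the saddle point Ru1-H1 is 1.75 Å. Where do the two forecast lengths land? For C6-H1 in the transition structure the forecast was 1.62 Å, 0.05 Å too short, and the guess of 1.80 Å for Ru1-H1 at the saddle turned out 0.05 Å too long. What about the carbonyl? O4-C6 reads 1.24 Å at the transition state. And the amine side? At the transition state O4···H5 comes to 2.14 Å, and N5-H5 is 1.02 Å at the saddle. Which angles frame the two hydrogens, H1 and H5? The angle Ru1-H1-C6 is 145° at the saddle point, and at the saddle point the angle N5-H5-O4 comes to 141°. Ru1-N5 stands at 2.19 Å at the saddle point. No bond lengths are given for the start and the end, as too few were checked. What of the final form? At the end H1 still bridges to Ru1, though no bond is drawn. At the end H5 is still on N5 and holds O4, and the two ions lie together as a pair.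

OrbMol v2 was fitted to ωB97M-V/def2-TZVPD, and a small network trained at that level on like steps corrected its electronic energies. Electronic energies contain no zero-point energy, while a hydrogen moves in this step. Counting starts at the starting minimum, with gas-phase electronic energy. How tall is the step? The calculation shows a barrier that comes to 12.4 kcal/mol. The barrier is counted from a single conformer and arrangement of the partners, and a lower one may exist. And the forecast? On the barrier the forecaster said 9.5 kcal/mol, which is 2.9 kcal/mol too low. Where does the step end? Counted from the start, the final form is 7.8 kcal/mol higher, and the guess of 4.0 kcal/mol for the end minus the start ended up 3.8 kcal/mol too low. The ion pair then faces a return barrier of 4.6 kcal/mol. Only this step of the cycle was calculated.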